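Which bonds have to be made and broken in `CC(C)(C)[C:6](C(=[OH+])[C:2](C)=[CH2:4])=[CH2:5]>>CC(C)(C)[C:6]1=C(O)[C+:2](C)[CH2:4][CH2:5]1`, and what barrier does the step have?

As drawn, from left to right, this step is a Nazarov cyclisation.

One new bond has to be made, C4-C5, and no bond has to be broken outright. The other changes are changes of order: C4-C2 drops to a single bond, C6-C5 drops to a single bond, the carbon-oxygen bond drops to a single bond, and the bond from C6 to the carbonyl carbon rises to a double bond.

Let us read the reactant with those labels in view. It is a cation, a protonated ketone: the central carbon, which carries no label, is doubly bonded to an oxygen that bears a hydrogen and the positive charge. That central carbon is bonded to C2 on one side and to C6 on the other. C2 carries a methyl group and is doubly bonded to the methylene carbon C4. C6 carries a tert-butyl group and is doubly bonded to the methylene carbon C5. The reactant has two carbon-carbon double bonds, one on each flank of the protonated carbonyl group, and their methylene ends, C4 and C5, are the atoms that have to meet. Each of these ends bears two hydrogens and nothing else.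

The new C4-C5 bond closes a five-membered carbon ring, `C[C+:2]1[CH2:4][CH2:5][C:6](C(C)(C)C)=C1O`. In it the oxygen is a neutral hydroxyl group on the formerly central carbon, that carbon is doubly bonded to C6, which keeps its tert-butyl group, and the positive charge stands on C2, which keeps its methyl group.

Counted from the reactant at its lowest located minimum: electronic energies, gas phase, geometries from B3LYP-D3(BJ)/def2-SVP throughout. The barrier of this step: 12.6 kcal/mol at B3LYP/def2-SVP; 12.5 kcal/mol at B3LYP-D3(BJ)/def2-SVP; the move, -0.1 kcal/mol. Eight of ten of the 130 steps of its class computed alike show a move between -2.3 kcal/mol and -0.6 kcal/mol, with a median of -1.5 kcal/mol: this step lies over the upper end of that span. A next step of this class computed alike: its barrier at B3LYP/def2-SVP plus the class's median, give or take 0.9 kcal/mol, is what to expect at B3LYP-D3(BJ)/def2-SVP: it held in eight of ten or more of these steps. This step's own sum, 11.1 kcal/mol, misses its barrier at B3LYP-D3(BJ)/def2-SVP by 1.4 kcal/mol: more than the allowance; without the median added the miss is 0.1 kcal/mol; this step is itself among the 130 steps counted.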